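Start with the bonds that have to be made and broken, reading the atom labels across `O=[C:2]1[CH:6]=[C:7](C(F)(F)F)[C@@H:9]1C(F)F>>O=[C:2]=[CH:6]/[C:7](C(F)(F)F)=[CH:9]\C(F)F`. On the left stands a ring of four carbons, C2, C6, C7 and C9, with a carbonyl oxygen on C2 and a carbon-carbon double bond between C6 and C7. On the right the same four carbons form an open chain, and the oxygen still sits on C2, now at the end of that chain. As drawn, from left to right, this step is an electrocyclic ring opening of a cyclobutenone to a vinylketene.

C2-C9 breaks, and it is the one bond in this step that breaks outright. No new pair of atoms gets joined anywhere: the other three changes all sit on pairs of carbons that are bonded already. C2-C6 rises to a double bond. C7-C9 rises to a double bond. C6-C7 drops to a single bond. Reading along the chain of the vinylketene, then, the oxygen is double-bonded to C2, C2 is double-bonded to C6, C6 is singly bonded to C7, and C7 is double-bonded to C9. Nothing is added and nothing leaves: one molecule goes in, one comes out, and the two are isomers.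

Now for what each of the reacting carbons carries. C2 bears the oxygen and no hydrogen. In the ring its two carbon neighbours are C6 and C9, and in the open chain C6 is its one carbon neighbour. C6 bears a single hydrogen on both sides of the arrow. C7 bears the trifluoromethyl group and no hydrogen. C9 bears one hydrogen and the difluoromethyl group, and it is the one stereocentre of the cyclobutenone. In the vinylketene C9 is an alkene carbon, and that stereocentre no longer exists. Both fluorinated groups therefore stand on neighbouring carbons, C7 and C9, and both stay where they are through the step, while C2 and C6 carry neither. The breaking bond C2-C9 joins the carbonyl carbon to the carbon with the difluoromethyl group, and C7, with the trifluoromethyl group, is bonded directly to C9.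

A bond's progress is the share made of its change in Wiberg bond order from end to end of the path; the energies, electronic, in the gas phase, at B3LYP-D3(BJ)/def2-SVP, count from the minimum at the reactant end of the path. The step has a barrier of 26.8 kcal/mol and a reaction energy of -4.8 kcal/mol. The saddle point has C2-C9 at 2.18 Å (bond order 0.37). The breaking bond has come 62% of its way at the saddle point; the 632 steps of its class computed alike show a median of 59%, eight of ten between 56% and 63%: this step lies at the upper edge of that span, within a point of its end. Halved at the median of their reaction energies, -1.5 kcal/mol, these steps show a median of 58% at the saddle points of the half with the lower reaction energies and of 60% in the other half: in this class the bonds have come less far at the saddle points of the steps with the lower reaction energies; this step is of the half with the lower reaction energies. Three classes computed alike, in the order of their median reaction energies, each with that median and with the median of how far the bonds have come at its saddle points: 405 steps of the kind a 1,3-dipolar cycloaddition of a sulfine (a thiocarbonyl oxide) to an alkyne: -57.5 kcal/mol, 30%; 120 steps of the kind a propargyl Claisen-type [3,3]-sigmatropic rearrangement to an allene: -24.9 kcal/mol, 38%; this step's own class, 632 steps: -1.5 kcal/mol, 59%. On a next step of this step's class allow for 4 points to either side of the class's median: eight of ten or more of its steps lie within that; less far the lower that next step's reaction energy. At the more reliable ωB97M-V/def2-TZVP the median reaction energy for the 1,3-dipolar cycloaddition of a sulfine to an alkyne would be about -50 kcal/mol in place of -57.5 kcal/mol.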